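`[RhH2+:3]<-1<-2(<-[CH2:1]=[CH:2]2c2cccc3cc(ccc32)CC2N[S@@](=O)ON=2)(<-[OH]C)<-[P:4](CC[P:6]1(C(C)C)C(C)C)(C(C)C)C(C)C`

The organic partner is an aryl alkene held side-on on Rh3 through C1-C2, with a naphthalene ring on C2 and, on the far ring of that naphthalene, a methylene link to a five-membered ring of carbon, nitrogen, sulfur and oxygen atoms. `[RhH2+:3]<-1<-2(<-[CH2:1]=[CH:2]2c2cccc3cc(ccc32)CC2N[S@@](=O)ON=2)(<-[OH]C)<-[P:4](CC[P:6]1(C(C)C)C(C)C)(C(C)C)C(C)C>>[RhH+:3]<-1([C@H:2]([CH3:1])c2c3c(cc(CC4N[S@](ON=4)=O)cc3)ccc2)(<-[OH]C)<-[P:4](CC[P:6]1(C(C)C)C(C)C)(C(C)C)C(C)C` At the start Rh3 holds bis(diisopropylphosphino)ethane and methanol, and H3 sits on the metal beside another hydrogen. What happens here is an insertion of an alkene into one rhodium-hydrogen bond of a cationic dihydride. The complex is a cation with one charge, treated without a counterion. A neural network potential named OrbMol v2 provided both geometries and energies. One arrangement of the ligands was computed.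

A blind forecast, given the drawing, the type of step and a note on the start and no number, read the metal as a crowded cation holding both hydrides, the side-on alkene, the phosphorus donors and a weakly held methanol. It took H3 as already lined up with the alkene and reasoned that the cationic metal made the alkene electrophilic, which pointed to easy transfer to the terminal carbon C1. It also judged that the aryl group on C2 stabilised the developing metal-benzyl bond, as the partial positive character and the metal bond both fell at the benzylic carbon. With little reorganisation needed, it settled on a small barrier, counting the isopropyl groups and the naphthyl ring as some strain that the insertion partly relieved and the distant heterocycle as hardly mattering. For the product it pictured an alkyl hydride with an open site, perhaps helped by an agostic or arene contact, and it judged the exchange of bonds clearly downhill, with lost coordination and lost ring conjugation limiting the gain. It placed the saddle point early to moderate, with Rh3-H3 stretching on the way.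

The alkene starts lined up with the bond from Rh3 to H3, so no turn is in the barrier. C1-H3 forms while Rh3-H3 and Rh3-C1 turn into an agostic contact. Rh3-H3 passes from 1.57 Å before the step to 1.61 Å in the transition structure and to 1.82 Å after the step. On Rh3-H3 in the transition state the forecaster offered 1.70 Å, which is 0.09 Å too long. Rh3-C1 is 2.26 Å before the step, 2.24 Å at the transition state and 2.31 Å after the step. After the step C1-H3 measures 1.19 Å. Though it is not drawn, at the end H3 and C1 are still held by Rh3, an agostic contact. The saddle-point length of C1-H3 is left out, as the method fixes it less well. In the drawn end, C1 has become a methyl group on C2, and C2 stays on Rh3 as an alkyl carbon beside the naphthalene ring. C2-C1 moves from 1.38 Å through 1.42 Å at the saddle point to 1.49 Å. Rh3-C2 runs from 2.20 Å in the transition structure to 2.10 Å after the step. Rh3-P6 stands at 2.38 Å in the transition structure, against 2.43 Å before the step and 2.29 Å after the step. Rh3-P4 is 2.27 Å before the step, 2.30 Å in the transition state and 2.34 Å after the step. OrbMol v2 aims to copy ωB97M-V/def2-TZVPD; a small network taught at that level on similar steps corrected the electronic energies. Zero-point energy is missing from the electronic energies, while a hydrogen moves in this step. Gas-phase electronic energy is meant, measured from the first minimum. The step takes a climb of 2.9 kcal/mol to the saddle point. A single starting conformer lies behind the barrier. For the barrier the forecast stood at 7.0 kcal/mol, 4.1 kcal/mol too high. The end lies 2.0 kcal/mol below the start. A return barrier of 4.9 kcal/mol completes the profile. For end minus start the forecast came to -11.0 kcal/mol, 9.0 kcal/mol too low. One barrier of the step, forward or back, lies near the method's error. The remaining steps of the cycle were left out.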